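`[CH3:1][OH:3].C[C:7](C)=[N:2]c1c(F)c(F)c(F)c(F)c1F>>[CH2:1]=[O:3].C[CH:7](C)[NH:2]c1c(F)c(F)c(F)c(F)c1F`

`[CH3:1][OH:3].C[C:7](C)=[N:2]c1ccncc1>>[CH2:1]=[O:3].C[CH:7](C)[NH:2]c1ccncc1`

The two reactions drawn here belong to one class: read from left to right, each is an uncatalysed transfer of two hydrogens from an alcohol to an imine.

The pentafluorophenyl member and the 4-pyridyl member share their alcohol, methanol, and the core of their imine. In methanol, C1 carries H1 along with two other hydrogens and is bonded to O3, which carries H3. In the imine, C7 carries two methyl groups and is double-bonded to N2. Methanol is the hydrogen source in both reactions, and the imine takes up both hydrogens.

The bond changes are shared as well. Two bonds break, H1-C1 and O3-H3, and two form, H1-C7 and H3-N2. C1-O3 rises to a double bond, and C7-N2 drops to a single bond.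

The one group that changes is the group on N2. In the pentafluorophenyl member it is a benzene ring with fluorine on all five of its remaining carbons, and N2 is bonded straight to the ring. In the 4-pyridyl member it is a pyridine ring, bonded to N2 through the carbon across the ring from the ring nitrogen. Either way the changed group sits directly on a reacting atom: N2 is the atom that takes up H3, and C7 is its neighbour on the other side. Neither ring has a bond that forms or breaks.

The products are formaldehyde from the methanol and, from the imine, a secondary amine. In that amine N2 carries its ring, the former H3 and C7, and C7 carries the former H1 and the two methyl groups.

Both kinds of energy are computed on one set of geometries, optimised at B3LYP-D3(BJ)/def2-SVP, with the harmonic frequencies from there; both members' barriers are counted from the separated molecules; no lower barrier is named where the two lie within 1.0 kcal/mol; the level and the medium stay the same throughout: B3LYP-D3(BJ)/def2-SVP, in the gas phase; 298.15 K and 1 atm, ideal gas, are the conditions of the free energies; at the saddle point the two molecules move as one: of two molecules' translation and rotation only one molecule's is left, and the free energy counts that loss where the electronic energy does not.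

In electronic energy the calculation gives 23.5 kcal/mol for the pentafluorophenyl member and 19.8 kcal/mol for the 4-pyridyl member: the two lie 3.7 kcal/mol apart, and the 4-pyridyl member has the lower barrier.

For the pentafluorophenyl member the barrier in free energy is 34.4 kcal/mol, for the 4-pyridyl member it is 33.0 kcal/mol: the two lie 1.4 kcal/mol apart, and the 4-pyridyl member has the lower barrier.

From electronic energy to free energy the pentafluorophenyl member's barrier moves by +10.9 kcal/mol and the 4-pyridyl member's by +13.2 kcal/mol; taken as the 4-pyridyl member's barrier less the pentafluorophenyl member's, the gap is -3.7 kcal/mol in electronic energy and -1.4 kcal/mol in free energy, a move of 2.3 kcal/mol.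

For the 192 pairs counted in this class, which 189 reactions make up, by size, the median move is 10.4 kcal/mol for a barrier and 0.4 kcal/mol for a gap, and eight gaps of ten move by 1.0 kcal/mol or less; where the gap is called in electronic energy, in 103 pairs, the order holds in free energy in 88, turns in none and is too close to call in 15; this pair is one of those counted.

With a further pair of the class in view, the gap in electronic energy carries over to free energy as it is, within 1.0 kcal/mol in eight cases of ten; a single barrier is another matter: its median move, 10.4 kcal/mol, is at least twice the gap's, 0.4 kcal/mol; the 1.0 kcal/mol comes from the spread of the gaps' moves and says nothing of the error of the harmonic treatment.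

Here the gap moves by 2.3 kcal/mol, which is beyond the allowance of 1.0 kcal/mol; the pair's order holds: the 4-pyridyl member has the lower barrier in electronic energy and in free energy.

How often such an estimate holds was counted on some computed cases of the class; for further cases it may hold less often.

Outside that comparison, on the same geometries, the more reliable ωB97M-V/def2-TZVP gives electronic barriers of 34.8 kcal/mol for the pentafluorophenyl member and 31.5 kcal/mol for the 4-pyridyl member.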